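The bonds to be made and broken, named by their atom labels, stand in this drawing of the step: `FC(F)(F)/[CH:5]=[CH:7]/[CH:2]=[CH2:3].[CH2:4]=[CH2:8]>>FC(F)(F)[C@H:5]1[CH:7]=[CH:2][CH2:3][CH2:4][CH2:8]1`. As drawn, from left to right, this step is a Diels-Alder reaction. On the left stand two molecules. One, `[CH2:3]=[CH:2]/[CH:7]=[CH:5]/C(F)(F)F`, has the carbon chain C5, C7, C2, C3, with the double bonds C7-C5 and C3-C2 joined through the single bond C2-C7. C3 is a methylene end. C5 carries one hydrogen and a trifluoromethyl group, drawn trans to C2 across the C7-C5 double bond. The other, `[CH2:4]=[CH2:8]`, is ethylene, with the double bond C4-C8 between two methylene carbons. On the right stands one molecule, `FC(F)(F)[C@H:5]1[CH:7]=[CH:2][CH2:3][CH2:4][CH2:8]1`. Two bonds form: C3-C4 joins one chain end to one ethylene carbon, and C5-C8 joins the other chain end to the other ethylene carbon. No pair of bonded atoms is separated outright. C3-C2, C7-C5 and C4-C8 each drop to a single bond, and C2-C7 rises to a double bond. The new ring has six carbons, and C2-C7 is its one double bond. C5 bears the trifluoromethyl group, one hydrogen, C7 and C8, and is drawn with one defined configuration. Only the level of the energy changes: the geometries are those of B3LYP-D3(BJ)/def2-SVP; each reaction energy is taken between the separate, relaxed molecules of the two sides; the energies are electronic, in the gas phase. The reaction energy of this step is -49.1 kcal/mol at M06-2X/def2-TZVP, -50.1 kcal/mol at ωB97M-V/def2-TZVP: the reaction energy shifts by -1.0 kcal/mol. Among the 4,069 steps counted for this class, the shift has a median of -2.7 kcal/mol, eight of ten from -4.1 kcal/mol to -1.8 kcal/mol; this step is among those counted and lies over that span. On a further step of the class, the reaction energy at ωB97M-V/def2-TZVP is estimated as the one at M06-2X/def2-TZVP less 2.7 kcal/mol, with a margin of 1.4 kcal/mol (how far the span above reaches from its median); that margin is on the change of level alone. For this step the rule yields -49.1 kcal/mol less 2.7 kcal/mol, that is -51.8 kcal/mol; the value computed at ωB97M-V/def2-TZVP is -50.1 kcal/mol, a gap of 1.7 kcal/mol, outside the margin.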